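`[CH2:1]=[S+:7][O-:6].C/[CH:9]=[CH:3]\c1cccnc1`

The two reactions differ in one group, the one on C3: a 3-pyridyl group in `C/[CH:9]=[CH:3]\c1cccnc1` and a trifluoromethyl group in `C/[CH:9]=[CH:3]\C(F)(F)F`. Both share the other reactant, `C=[S+][O-]`, and the methyl group on C9.

Where does that group sit relative to the bonds that change? For the 3-pyridyl member the reaction is `[CH2:1]=[S+:7][O-:6].C/[CH:9]=[CH:3]\c1cccnc1>>C[C@H:9]1[O:6][S:7][CH2:1][C@H:3]1c1cccnc1`. Two bonds form, C1-C3 and O6-C9, and a five-membered ring closes through C9, O6, S7, C1 and C3. C1-S7 and C3-C9 each drop to a single bond. The varied group stands directly on C3, an atom that gains a bond.

Three things are open. How high is the barrier in each member? What do the reacting atoms look like at each transition state? Where does each reaction end?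

The barrier comes with a convention for its energies: energies are given in electronic energy at ωB97M-V/def2-TZVP//B3LYP-D3(BJ)/def2-SVP in the gas phase, unless something else is named, and a barrier is counted from the separated molecules. Setting the two members side by side, from the trifluoromethyl member to the 3-pyridyl member the barrier in electronic energy above the separated molecules at ωB97M-V/def2-TZVP//B3LYP-D3(BJ)/def2-SVP in the gas phase goes up by 2.1 kcal/mol, from 17.8 kcal/mol to 19.9 kcal/mol.

Now the transition states, taken one bond at a time. The bond orders are of Wiberg's kind, in the IAO basis and the charges are IAO charges, at B3LYP-D3(BJ)/def2-SVP. In each member the reacting atoms form a ring of five atoms at the transition state, and the arrangement is endo. The group stands on C3. The bond to ask about next is C1-C3, the one that closes at that atom. At the other end of the alkene lies O6-C9, and the charges on C1, O6 and C9 belong to the same question. How long are the two forming bonds, and what charge do these atoms carry? The two members are about the same in the C1-C3 distance, the O6-C9 distance, the charge on C1, the charge on O6 and the charge on C9, all at the transition state.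

That leaves C3 itself, the atom bearing the varied group. What charge does it hold at the saddle point in each member? The charge on C3 at the transition state of the 3-pyridyl member, -0.16 e, is more positive than that at the transition state of the trifluoromethyl member, -0.23 e.

How far has each reaction travelled at that point? The transition state is early in both members.

Where does each step end? Both products carry the new five-membered ring, with the varied group on C3 and the methyl group on C9. For these two products, the reaction energy in electronic energy between the separate, relaxed molecules of the two sides at ωB97M-V/def2-TZVP//B3LYP-D3(BJ)/def2-SVP in the gas phase for the trifluoromethyl member, -38.5 kcal/mol, and that for the 3-pyridyl member, -38.6 kcal/mol, are about the same.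

The two barriers also have a second reading: the barrier in electronic energy above the separated molecules at B3LYP-D3(BJ)/def2-SVP in the gas phase for the 3-pyridyl member, 8.9 kcal/mol, is higher than that for the trifluoromethyl member, 6.5 kcal/mol.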